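`Brc1ccc([S@:6]([S:3][CH3:4])=[O:8])cc1>>[CH2:4]=[S:3].Brc1ccc([S:6][OH:8])cc1`

`FC(F)[S@@:6]([S:3][CH3:4])=[O:8]>>[CH2:4]=[S:3].FC(F)[S:6][OH:8]`

Taken from left to right as drawn, each of the two reactions is a syn elimination of a thiosulfinate over five centres, giving a thiocarbonyl compound and a sulfenic acid.

The single change between the two structures is the group on S6: a 4-bromophenyl group in the 4-bromophenyl member, a difluoromethyl group in the difluoromethyl member. On the left-hand side of each reaction stands one molecule, the thiosulfinate, in which S6 carries that group, the oxygen O8 and the sulfur S3, and S3 in turn carries the methyl carbon C4, with H4 as one of its three hydrogens. On the right-hand side stand two molecules. One is the thiocarbonyl compound, made up of C4, S3 and the two hydrogens left on C4. The other is the sulfenic acid, in which S6 is bonded to the varied group and to O8, and O8 carries the former H4. Two bonds of the left-hand side are gone: S3-S6 and H4-C4. The right-hand side has one new bond, H4-O8, and C4-S3 rises to a double bond. On each side the varied group is bonded directly to S6, an atom whose bonds change. It belongs to the sulfenic acid on the right-hand side, and the thiocarbonyl compound holds no part of it.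

Lower means further towards the negative; at 1.0 kcal/mol or less apart, two reaction energies are too close to call; either member's reaction energy is a difference between the separate, relaxed molecules of the two sides: right-hand side less left-hand side; the four numbers rest on the structures optimised at B3LYP-D3(BJ)/def2-SVP, on which the harmonic frequencies are computed at the same level; only the kind of energy changes; level and medium stay B3LYP-D3(BJ)/def2-SVP and the gas phase; the conditions behind a free energy are an ideal gas at 1 atm for each molecule, and 298.15 K; two product molecules have more free motion than the one reactant had, and only the free energy counts that gain of entropy.

Taken in electronic energy, the reaction energy is 20.7 kcal/mol in the 4-bromophenyl member's case and 17.4 kcal/mol in the difluoromethyl member's: the difluoromethyl member is lower in reaction energy by 3.3 kcal/mol.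

For the reaction energy in free energy the calculation returns 7.0 kcal/mol for the 4-bromophenyl member and 3.5 kcal/mol for the difluoromethyl member, so that the difluoromethyl member lies 3.5 kcal/mol lower.

The difference, the difluoromethyl member's reaction energy less the 4-bromophenyl member's, is itself a reaction energy: that of a formal exchange, the difluoromethyl member's reaction run forwards and the 4-bromophenyl member's run backwards.

The shifts from electronic energy to free energy are -13.7 kcal/mol (the 4-bromophenyl member) and -13.9 kcal/mol (the difluoromethyl member); the difference reads -3.3 kcal/mol in electronic energy and -3.5 kcal/mol in free energy and so changes by 0.2 kcal/mol.

For this class the count runs over 82 pairs, which draw on 64 reactions: one reaction energy shifts by 13.8 kcal/mol and a pair's difference by 0.3 kcal/mol (median sizes); in eight pairs out of ten the difference changes by 0.7 kcal/mol at most; 65 pairs can be ranked in electronic energy, and in free energy the ranking is unchanged in 63, reversed in none and lost, as too close, in 2; this pair is one of the pairs counted for the class.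

On a further pair from this class, take the difference in free energy to be its value in electronic energy: within 0.7 kcal/mol of that value eight times out of ten; the lower member stays the lower in 63 of 65 pairs that can be ranked; a difference changes by 0.3 kcal/mol in the median, a reaction energy on its own shifts by 13.8 kcal/mol: at least twice as much; agreement between the two settings is counted; the accuracy of the harmonic treatment is a separate matter.

Carried over unchanged, this pair's difference would be off by 0.2 kcal/mol, within the 0.7 kcal/mol allowed; the difluoromethyl member stays the lower member, in electronic energy and in free energy.

How often such an estimate holds was counted on some computed cases of the class; for further cases it may hold less often.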